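`CC(C)(C)O[C:2](=[CH2:9])[CH2:5][Se@@:7](C)=[O:8]>>CC(C)(C)O[C:2]([CH2:9][O:8][Se:7]C)=[CH2:5]`

`C[Si](C)(C)[C:2](=[CH2:9])[CH2:5][Se@@:7](C)=[O:8]>>C[Si](C)(C)[C:2]([CH2:9][O:8][Se:7]C)=[CH2:5]`

Read from left to right, both reactions drawn here are of one class: each is a [2,3]-sigmatropic rearrangement of an allylic sulfoxide or selenoxide (the Mislow-Evans type).

The two structures differ at one position: the tert-butoxy member carries a tert-butoxy group on C2, joined through its oxygen, and the trimethylsilyl member carries a trimethylsilyl group there, joined through its silicon. Each reactant is an allylic selenoxide. C2 is doubly bonded to the terminal methylene C9 and singly bonded to the methylene C5, and C5 is bonded to Se7, which bears a methyl group and the oxide oxygen O8. The same changes take place in both reactions. The bond C9-O8 forms and the bond C5-Se7 breaks. C2-C5 rises to a double bond, C9-C2 drops to a single bond, and Se7-O8 drops to a single bond. At the transition state C2, C5, Se7, O8 and C9 form a ring of five atoms. The varied group stands on C2, which neither gains nor loses a neighbour; C2 is bonded directly to C9, which gains O8, and to C5, which loses Se7. In each product C2 still bears the varied group and is doubly bonded to C5, while C9 carries O8, and O8 carries Se7 with its methyl group.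

No structure is optimised anew in the solvent model: the geometries are the gas-phase ones; the zero of both barriers is the reactant at its lowest located minimum; the numbers compared are electronic energies at B3LYP-D3(BJ)/def2-SVP; gaps of 1.0 kcal/mol or less are left uncalled.

In the gas phase, the tert-butoxy member has a barrier of 13.4 kcal/mol and the trimethylsilyl member one of 13.0 kcal/mol, a gap of 0.4 kcal/mol: too close to call.

For the tert-butoxy member the barrier in a conductor-like polarizable continuum model of toluene is 14.9 kcal/mol, for the trimethylsilyl member it is 13.8 kcal/mol: the trimethylsilyl member has the lower barrier, by 1.1 kcal/mol.

The tert-butoxy member's barrier moves by +1.5 kcal/mol from the gas phase to the conductor-like model of toluene, the trimethylsilyl member's by +0.8 kcal/mol: the gap (the trimethylsilyl member's barrier less the tert-butoxy member's) goes from -0.4 kcal/mol to -1.1 kcal/mol and so moves by 0.7 kcal/mol.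

Taking the counted pairs of the class together, 156 pairs of 125 reactions, the median size of a barrier's move is 1.5 kcal/mol, that of a gap's move 0.2 kcal/mol; 0.6 kcal/mol or less is the move of eight gaps in ten; of the 86 pairs whose gap is called in the gas phase, the order in the conductor-like model of toluene is the same in 77, the reverse in none and too close to call in 9; the count takes in this pair too.

Turning to a further pair of the class, the gap in the conductor-like model of toluene is estimated as the gap in the gas phase, plus or minus 0.6 kcal/mol in eight cases of ten; a barrier by itself moves by 1.5 kcal/mol in the median, at least twice as far as a gap (0.2 kcal/mol); what is counted is what the change of medium does to a pair's gap, not the error of the continuum model.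

This pair's own move of the gap, 0.7 kcal/mol, lies beyond the 0.6 kcal/mol that covers eight cases of ten; too close to call in the gas phase, the pair's order is called in the conductor-like model of toluene: the trimethylsilyl member has the lower barrier.

How often such an estimate holds was counted on some computed cases of the class; for further cases it may hold less often.

On the same geometries the more reliable ωB97M-V/def2-TZVP gives gas-phase barriers of 23.6 kcal/mol for the tert-butoxy member and 19.0 kcal/mol for the trimethylsilyl member. By those values the trimethylsilyl member has the lower barrier.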